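`CC[N+:3](=[CH2:1])[O-:4].O=C1OC[CH:6]=[CH:2]1`

Look at the ring of five atoms in which everything happens: C1, N3 and O4 from one molecule, C2 and C6 from the other. You get the three-atom piece from `CC[N+:3](=[CH2:1])[O-:4]`, where a methylene carbon C1 is doubly bonded to a positively charged nitrogen N3, and N3 carries the negatively charged oxygen O4 and an ethyl group. The two-atom piece comes from `O=C1OC[CH:6]=[CH:2]1`, an unsaturated lactone with a ring of five atoms as drawn; its double bond joins C6 and C2, and C2 is the carbon next to the carbonyl group. The whole change is `CC[N+:3](=[CH2:1])[O-:4].O=C1OC[CH:6]=[CH:2]1>>CC[N:3]1[CH2:1][C@H:6]2COC(=O)[C@H:2]2[O:4]1`.

What must happen? Read it off the drawings. C1-C6 forms, and O4-C2 forms. C1-N3 drops to a single bond, and C6-C2 drops to a single bond. The formal charges on N3 and O4 are gone in the product `CC[N:3]1[CH2:1][C@H:6]2COC(=O)[C@H:2]2[O:4]1`, in which the newly closed ring shares the C6 and C2 edge with the lactone. The arrangement followed here is the exo one.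

Now the open questions. Where on the path does the transition state lie? How long are the two forming bonds there, and how high is the barrier? Do the bond changes come in one stage or in several?

You need two conventions to read what comes. For the bonding, the bond orders are of Wiberg's kind, in the IAO basis and the charges are IAO charges. For the energies, what follows is electronic energy at B3LYP-D3(BJ)/def2-SVP in the gas phase wherever nothing else is named, with each barrier counted from the complex of the two partners.

Start near the reactant end and keep your eye on the two gaps, carbon to carbon and oxygen to carbon. In the calculation, 26% into the stretch of the path in which the bonds change, the electronic energy at B3LYP-D3(BJ)/def2-SVP in the gas phase stands at 7.9 kcal/mol above the complex of the two partners; C1-C6 is 2.40 Å long (bond order 0.17), O4-C2 is 2.35 Å long (0.14).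

Where do you look next? At the top of the profile, at the same two gaps. As for its place, the transition state comes at 48% of the stretch of the path in which the bonds change. Right beside it on the computed path, 49% into the stretch of the path in which the bonds change, the electronic energy at B3LYP-D3(BJ)/def2-SVP in the gas phase stands at 11.7 kcal/mol above the complex of the two partners; C1-C6 is 2.06 Å long (bond order 0.47), O4-C2 is 2.15 Å long (0.33).

How does that count as a position? Judged by how far the bond changes have come, the transition state is early.

You may ask when each new bond reaches the midpoint of its own change. For the carbon-carbon bond, C1-C6 is half changed at 50% of the stretch of the path in which the bonds change. For the oxygen-carbon bond, O4-C2 is half changed at 62% of that stretch.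

And the number of stages? Along the path the bonds change in one stage.

That leaves the height of the climb. The path you have just walked has a barrier in electronic energy above the complex of the two partners at B3LYP-D3(BJ)/def2-SVP in the gas phase that comes to 11.7 kcal/mol. A second energy evaluation on the same geometries yields a barrier in electronic energy above the complex of the two partners at ωB97M-V/def2-TZVP//B3LYP-D3(BJ)/def2-SVP in the gas phase that comes to 15.5 kcal/mol.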